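The forecaster's first thought went to the two ends of the nitrile oxide in the step as drawn, `CC(C)[C:1]#[N+:2][O-:6].C[C:7]#[C:9]CO>>CC(C)[c:1]1[n:2][o:6][c:9](CO)[c:7]1C`. The step drawn here, read from left to right, is a 1,3-dipolar cycloaddition of a nitrile oxide to an alkyne. Partner A is `CC(C)[C:1]#[N+:2][O-:6]`, which bears C1, N2 and O6, and partner B is `C[C:7]#[C:9]CO`, which bears C7 and C9. C1 carries the isopropyl group, C7 a methyl group and C9 a hydroxymethyl group. Two bonds form, C1-C7 and O6-C9, and they close a five-membered ring in which N2 stays bonded to both C1 and O6. The methyl group ends beside the isopropyl group on that ring, and the hydroxymethyl group ends on the carbon bonded to O6.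

The forecaster reasoned that the isopropyl group on C1 should push the barrier slightly upward. The forecaster judged the alkyne essentially unactivated because its methyl and hydroxymethyl groups were both saturated. It reasoned that an internal alkyne would add a further cost. It concluded that the barrier should lie somewhat above the lowest values for additions of this class. The forecaster reasoned that the carbon end of the nitrile oxide would bond better than the oxygen end. It expected C1-C7 to be the shorter forming bond at the transition state and O6-C9 to stay at a greater length. The forecaster reasoned that a strongly exothermic closure of the ring from two triple bonds would place the transition state early, with both forming bonds still long.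

The calculation locates a saddle point with a single imaginary frequency of 413i cm-1, and along the path the bonds change in one stage. The optimised structure has C1-C7 at 2.21 Å at the transition state; the forecast of 2.25 Å for C1-C7 came out 0.04 Å too long, which counts as a hit. At the oxygen end of the ring, the saddle point has O6-C9 at 2.41 Å. The forecast of 2.48 Å for O6-C9 came out 0.07 Å too long, which counts as a hit. The finished ring has C1-C7 at 1.44 Å at the product end of the path and O6-C9 at 1.35 Å.

The frontier orbitals of the separate molecules come next. Partner A has the HOMO of partner A at -6.8 eV at B3LYP-D3(BJ)/def2-SVP and the LUMO of partner A at 0.6 eV at B3LYP-D3(BJ)/def2-SVP. Partner B has the HOMO of partner B at -7.0 eV at B3LYP-D3(BJ)/def2-SVP and the LUMO of partner B at 0.7 eV at B3LYP-D3(BJ)/def2-SVP. Between the two partners, the gap from the HOMO of partner A to the LUMO of partner B at B3LYP-D3(BJ)/def2-SVP, 7.4 eV, and the gap from the HOMO of partner B to the LUMO of partner A at B3LYP-D3(BJ)/def2-SVP, 7.6 eV, are about the same.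

The electron distribution along the path needs a definition: charges are IAO charges and bond orders are Wiberg bond orders in the IAO basis, at B3LYP-D3(BJ)/def2-SVP. The reactant end has a charge of -0.39 e on O6 at the reactant end of the path and a charge of -0.08 e on C9. The saddle point has a charge of -0.36 e on O6 at the transition state and a charge of -0.02 e on C9. Across the partners, the same structure holds a net charge of -0.02 e on partner A at the transition state and a net charge of 0.02 e on partner B at the transition state.

The bonds themselves remain to be read. The saddle point pairs C1-C7 with a bond order of 0.28 at the transition state with O6-C9 with a bond order of 0.18. Among the bonds already drawn stand N2-O6 with a bond order of 1.37, C1-N2 with a bond order of 2.14 and C7-C9 with a bond order of 2.51. The calculation also assigns a synchronicity of 0.82 at the transition state. C1-C7 has made 23% of its change in bond order at the transition state, and O6-C9 has made 16% of its change in bond order. The two forming bonds have made 20% of their change in bond order on average; the blind forecast that the transition state would be early holds: the saddle point is early.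

The energy of the step is the last question. What follows is electronic energy at ωB97M-V/def2-TZVP on geometries from B3LYP-D3(BJ)/def2-SVP in the gas phase, with each barrier counted from the separated molecules, wherever nothing else is named. The step as a whole comes with a -82.3 kcal/mol reaction energy at ωB97M-V/def2-TZVP//B3LYP-D3(BJ)/def2-SVP in the gas phase, in electronic energy, between the separate, relaxed molecules of the two sides. Dividing the cost of the saddle point between the partners, the 18.3 kcal/mol of electronic energy to distort partner A, the 8.9 kcal/mol of electronic energy to distort partner B and the electronic interaction energy of -19.0 kcal/mol between them add up to the barrier of 8.2 kcal/mol in electronic energy above the separated molecules at B3LYP-D3(BJ)/def2-SVP in the gas phase. For the barrier itself, on the geometries optimised at B3LYP-D3(BJ)/def2-SVP, the saddle point's and those of the minima on both sides, the barrier in electronic energy above the separated molecules in the gas phase comes to 8.2 kcal/mol at B3LYP-D3(BJ)/def2-SVP, 12.1 kcal/mol at B3LYP-D3(BJ)/def2-TZVP, 14.2 kcal/mol at ωB97X-D/6-311+G(d,p), 16.1 kcal/mol at ωB97X-D/def2-TZVP and 13.7 kcal/mol at ωB97M-V/def2-TZVP. The blind forecast of 13.5 kcal/mol for the barrier in electronic energy above the separated molecules at ωB97M-V/def2-TZVP//B3LYP-D3(BJ)/def2-SVP in the gas phase came out 0.2 kcal/mol too low, which counts as a hit.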